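How high is the barrier when this ring starts to move? Turn to the drawing before you answer: `O=C(Nc1ccc(F)cc1)[CH2:4][N:8]1[CH2:5][CH2:6][N:1]([CH2:3][CH2:7]1)[CH2:2]C1CCCCC1`. Read the moving part off it as a closed ring, C5-C6-N1-C3-C7-N8, with N8 bonded back to C5. Both ring nitrogens carry an arm. On N1, the arm runs through C2 to a cyclohexyl ring; on N8, it runs through C4 to an amide carbonyl, and the amide nitrogen bears a fluorophenyl ring. What happens here is a piperazine ring passing out of its chair. C2 on N1 is axial and C4 on N8 is equatorial in the starting chair. Both geometries and energies are those of OrbMol v2 (a neural network potential). The path starts from this chair, which need not be the lower one. The two minima are a chair and a boat-like form.

The forecaster began from the cost of taking a cyclohexane-like chair into its twist form, and judged that cost softer here, as the nitrogens carried no axial hydrogens and their carbon-nitrogen bonds were shorter. Torsional strain on the way through the saddle was therefore placed below that of the all-carbon ring. The forecaster then noticed that this start was not the best chair, for the cyclohexylmethyl group on N1 sat axial and pressed against the axial hydrogens on C5 and C7. That contact was thought to lift the starting point, and leaving the chair was thought to release much of it, pulling both the barrier and the end energy down from their unstrained values. The arm on N8 was taken as a spectator, its amide hydrogen leaning toward the N8 lone pair and following the ring at small cost. The fluorophenyl group was judged too remote to matter, and the cyclohexyl group was allowed only a slight dispersion contact with the ring in the folded form. On these grounds the forecaster settled on a moderate barrier and an end form sitting partway up it.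

What did the calculation find? The zero is the first minimum, in gas-phase electronic energy. The path climbs to a saddle point 12.2 kcal/mol above the start. The path started from a single starting conformer. On the barrier the forecaster named 8.8 kcal/mol, which is 3.4 kcal/mol too low.

And where does the path end? The second minimum sits 8.8 kcal/mol above the first. The guess of 4.3 kcal/mol for end minus start proved 4.5 kcal/mol too low. The potential imitates ωB97M-V in def2-TZVPD. The profile also holds a barrier of 3.4 kcal/mol for the way back.

What does the ring itself do along the way? At the transition state the total pucker of the ring comes to 0.58 Å; it is 0.56 Å in the chair and 0.70 Å in the boat-like form. And what do you read at the nitrogens? The sum of the three bond angles at N8 moves from about 335° through 353° in the transition structure to about 340°. The total of the bond angles around N1 goes from about 340° in the chair to 336° at the saddle point and to about 340° in the boat-like form. This is the first leg of a ring inversion; the way on to the other chair was not computed.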